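`[H]/N=C1/C[N:7]=[CH:8][N:6]=[C:9]1C`

Four bonds are in question, C9-N7, C9-N6, C8-N6 and C8-N7, in the step `[H]/N=C1/C[N:7]=[CH:8][N:6]=[C:9]1C>>[H]/N=C1/C[N:7]2[CH:8]=[N:6][C:9]12C`. A class means here the same pattern of bonds that form, break or change their order, between the same elements; its members are steps of two public data sets, computed anew.

The reactant is a six-membered ring of four carbons and two nitrogens. Reading round it, a methylene carbon is bonded to N7, N7 to C8, C8 to N6, N6 to C9, and C9 to an imine carbon, which closes the ring back to the methylene carbon. That imine carbon carries an exocyclic double bond to a nitrogen bearing one hydrogen. Within the ring, N7 is double-bonded to C8 and N6 is double-bonded to C9, and the single bond C8-N6 links these two double bonds. C8 bears one hydrogen, C9 bears a methyl group, and N7 and N6 bear no hydrogen. N7 and C9 stand opposite each other across the ring, joined on one side through C8 and N6 and on the other through the methylene carbon and the imine carbon.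

The new bond C9-N7 forms across the ring. C9-N6 drops to a single bond, C8-N7 drops to a single bond, and C8-N6 rises to a double bond. At the saddle point, the reacting atoms N7, C8, N6 and C9 form a ring of four atoms.

The product is an isomer of the reactant with two four-membered rings sharing the new bond C9-N7. N7 now has three single bonds, and C9 has four, to N7, N6, the methyl group and the imine carbon.

Electronic energies in the gas phase, barriers from the minimum at the reactant end of the path; both levels on geometries from B3LYP-D3(BJ)/def2-SVP. This step's barrier is 73.3 kcal/mol at M06-2X/def2-TZVP and 70.5 kcal/mol at ωB97M-V/def2-TZVP: it moves by -2.8 kcal/mol. The class's own record, 33 steps computed alike: a median move of -1.9 kcal/mol, eight of ten from -2.3 kcal/mol to -1.4 kcal/mol: this step lies under the lower end of that span. For a next step of this class computed alike: add the class's median to the barrier at M06-2X/def2-TZVP and allow for 0.5 kcal/mol: in eight of ten or more of these steps the sum lay that near the barrier at ωB97M-V/def2-TZVP. For this step the sum did not come within the allowance: 71.4 kcal/mol, 0.9 kcal/mol from its barrier at ωB97M-V/def2-TZVP; taken as it is, the barrier at M06-2X/def2-TZVP misses that at ωB97M-V/def2-TZVP by 2.8 kcal/mol; this step is itself among the 33 steps counted.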